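What could the forecaster see? The structures, the list of bonds that change, the method and the question. It saw no number of the calculation. I begin where it began.

The reactant is `C[CH:2]([C:6]#N)[CH2:8][CH:5]=O`. C2 carries a methyl group and the cyano carbon C6. C2 is bonded to the methylene C8, and C8 is bonded to the aldehyde carbon C5. The products are `C[CH:2]=[CH2:8]` and `N#[C:6][CH:5]=O`. I read off the changes. C2-C6 breaks. C8-C5 breaks. C5-C6 forms. C2-C8 rises to a double bond. The four reacting atoms C2, C6, C5 and C8 make a four-membered ring at the saddle point.

Now the forecaster's reasoning. The forecaster reasoned that a four-centre rearrangement of this kind lacks easy orbital continuity, so the barrier should be high. It thought that the cyano group would help, since the pi orbitals on C6 could bridge C2 and C5. The forecaster judged that C5 would be willing to accept the migrating carbon. The forecaster argued that the step should cost energy, so the transition state would resemble the products. It expected both breaking bonds to be stretched long there, with C2-C6 expected to be the longer of the two.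

Next I look at the geometry. The saddle point shows 1.84 Å for C5-C6 and 2.21 Å for C2-C6 and 1.70 Å for C8-C5 at the transition state. I set the two breaking bonds side by side: C2-C6 at the transition state, 2.21 Å, is longer than C8-C5, 1.70 Å.

How far has each bond changed? I need a convention for that: charges are IAO charges and bond orders are Wiberg bond orders in the IAO basis, at B3LYP-D3(BJ)/def2-SVP on the data set's geometries. On the cyano carbon's old bond: C2-C6 has made 78% of its change in bond order at the transition state. On the new bond: C5-C6 has made 55% of its change in bond order. On the bond between the methylene and the aldehyde carbon: C8-C5 has made 30% of its change in bond order. The calculation also gives C2-C8 with a bond order of 1.21. Across the ring: the three forming and breaking bonds have made 54% of their change in bond order on average.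

Now I need energies, and a convention comes with them: barriers are counted from the reactant as the data set optimised it on its own; unless something else is named they are given in electronic energy, in the gas phase, at B3LYP-D3/TZVP. The RGD1 data set gives the energies, at B3LYP-D3/TZVP; ours, on the set's geometries, are the bond orders and charges, at B3LYP-D3(BJ)/def2-SVP; the set assigned the saddle point to this reaction with a trained classifier, and it reports no path followed from it at a DFT level. For the forward step the calculation gives a barrier of 76.9 kcal/mol in electronic energy at B3LYP-D3/TZVP in the gas phase (above the reactant as the data set optimised it on its own). Between the two sides it gives a reaction energy of 33.8 kcal/mol in electronic energy at B3LYP-D3/TZVP in the gas phase (between the molecules of the two sides, each as the data set optimised it on its own). For the way back it gives a reverse barrier of 43.1 kcal/mol in electronic energy at B3LYP-D3/TZVP in the gas phase (above the separate products, each as the data set optimised it on its own).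

I take the verdicts one at a time. On the barrier: the blind forecast of 62.0 kcal/mol for the barrier in electronic energy at B3LYP-D3/TZVP in the gas phase (above the reactant as the data set optimised it on its own) lies 14.9 kcal/mol under the calculated value. On the bond from C2 to the cyano carbon: the blind forecast of 2.15 Å for C2-C6 at the transition state is 0.06 Å shorter than the calculated value and counts as a hit. On the bond from C8 to the aldehyde carbon: the forecast of 2.05 Å for C8-C5 is 0.35 Å longer than the calculated value. On the position of the saddle point: the blind forecast that the transition state would be late does not hold: this is a central transition state.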